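A: Take the drawn structures, `c1c(cccc1)COC(=O)[C@@]1([C@H]([CH2:8])C1)NC(=O)OC(C)(C)C.C(#N)[CH:7]=[CH2:3]>>[CH2:8]([CH2:3][CH:7]C#N)[C@H]1[C@](NC(=O)OC(C)(C)C)(C1)C(=O)OCc1ccccc1`. C8 is a methylene radical carbon on the cyclopropane ring of `O(C([C@]1(C[C@H]1[CH2])NC(OC(C)(C)C)=O)=O)Cc1ccccc1`. That ring also holds a quaternary carbon bearing the carbamate and the benzyl ester. In `[CH2:3]=[CH:7]C#N`, C3 is the unsubstituted methylene end of the alkene and C7 bears the cyano group.

B: Which bonds change?

A: C8-C3 forms, C3-C7 drops to a single bond, and the product carries its radical on C7.

In kind, the step is an addition of a carbon radical to an alkene bearing an acceptor group.

B: What would one expect from these structures?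

A: The forecaster reasoned that C8 was a fairly nucleophilic radical. It expected the cyano group to lower the alkene's acceptor orbital and to give a favourable polar match. The forecaster judged that the ring and its quaternary carbon would add little cost at an unhindered methylene terminus. The forecaster reasoned that a low electronic barrier would gain a free-energy charge for low-frequency motion lost at the tighter transition state. It thought that weak dispersion contacts might also be partly given up.

B: And the forming bond?

A: The forecaster argued that an early, exothermic step should keep that bond long. It expected the polar acceptor to lengthen it slightly.

B: What does the transition state look like?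

A: The computed structure has C8-C3 measuring 2.31 Å in the transition state. The guess of 2.32 Å for C8-C3 is 0.01 Å longer than the calculated value.

B: What about C3-C7?

A: The computation returns a C3-C7 distance of 1.33 Å in the path's first minimum, a C3-C7 distance of 1.35 Å at the saddle and a C3-C7 distance of 1.49 Å at the end of the path.

B: How high does the barrier lie?

A: Gas-phase free energy (low modes treated after Grimme, 1 atm and 298 K) is meant, measured from the complex of the two partners. A neural network potential named OrbMol v2 provided energies and geometries. This step has a barrier of 7.1 kcal/mol. As to that height, the blind forecast of 8.0 kcal/mol for the barrier lies 0.9 kcal/mol over the calculated value. Only one starting arrangement and conformer of the partners was followed.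

B: And the energy of the product?

A: The step comes out with a reaction energy of -23.3 kcal/mol from one end of the path to the other. The potential was trained to match ωB97M-V in def2-TZVPD.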